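Which bonds have to go in `C[C:6]1=[C:1](c2ccc(C#N)cc2)[CH2:4][C:7](=[O:9])[CH2:5]1>>C[C:6]([C:1](c1ccc(C#N)cc1)=[CH2:4])=[CH2:5].[C-:7]#[O+:9]`? C4-C7 and C5-C7 break, and both of them belong to C7. The step drawn here, read from left to right, is a cheletropic loss of carbon monoxide from a cyclic ketone to a diene.

What is the molecule on the left? It is a cyclic ketone with a five-membered ring. C7 carries O9 as its carbonyl oxygen and is bonded to C4 and C5, two methylene carbons. The remaining ring atoms, C1 and C6, are joined by the ring's double bond. C6 carries a methyl group, and C1 carries a phenyl ring with a cyano group in the para position.

What stands on the right? There are two molecules. One is the open-chain diene `[CH2:5]=[C:6](C)[C:1](=[CH2:4])c1ccc(C#N)cc1`, whose four-carbon chain runs C4, C1, C6, C5, with C4 and C5 as methylene ends. The other is carbon monoxide, `[C-:7]#[O+:9]`, made of C7 and O9 alone and drawn with a triple bond, a negative formal charge on C7 and a positive one on O9.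

How do the bonds that stay differ between the two sides as drawn? C1-C6 drops to a single bond. C4-C1 rises to a double bond, and C6-C5 rises to a double bond. No bond joins two atoms that were apart in the ketone. Between C7 and O9, the double bond of the ketone gives way to the triple bond of carbon monoxide.

One set of geometries, optimised at B3LYP-D3(BJ)/def2-SVP, serves both levels; reaction energies are differences between the separate, relaxed molecules of the two sides; all energies are electronic energies in the gas phase. This step's reaction energy reads 25.2 kcal/mol at M06-2X/def2-TZVP and 26.4 kcal/mol at ωB97M-V/def2-TZVP: a shift of +1.2 kcal/mol. Over 454 counted steps of this class, the shift has its median at +1.8 kcal/mol; +1.0 kcal/mol to +2.6 kcal/mol holds eight of ten; among those counted, this step lies inside that span. As to a further step of the class, the reaction energy at ωB97M-V/def2-TZVP is estimated as the one at M06-2X/def2-TZVP plus 1.8 kcal/mol, usually to within 0.8 kcal/mol (how far that span reaches from its median); the margin is on the shift between the two levels alone, not on how accurate either level is. For this step the rule yields 25.2 kcal/mol plus 1.8 kcal/mol, that is 27.0 kcal/mol, where ωB97M-V/def2-TZVP gives 26.4 kcal/mol, 0.6 kcal/mol away, inside the margin.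

How often such an estimate holds was counted on some computed cases of the class; for further cases it may hold less often.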